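Which bonds change in this step, between which atoms, and what barrier does it have? In `C/[N+:3]([CH2-:8])=[CH:1]\C#N.CO[C:9](C)=[CH2:5]>>CO[C@:9]1(C)[C@H:1](C#N)[N:3](C)[CH2:8][CH2:5]1`, a cyano group and one hydrogen sit on C1, and C1 is doubly bonded to N3, which also bears a methyl group and the methylene carbon C8. As drawn, from left to right, this step is a 1,3-dipolar cycloaddition of an azomethine ylide to an alkene.

The ylide `[CH2-:8]/[N+:3](C)=[CH:1]/C#N` carries a positive formal charge on N3 and a negative formal charge on C8, and its two reacting carbons are C1 and C8, the ends of the three-atom unit around N3. The alkene `[CH2:5]=[C:9](C)OC` has a methoxy group and a methyl group on C9, and two hydrogens on C5, its methylene end; C9 and C5 are the two carbons of its double bond.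

The two partners join at both ends of each unit. C1-C9 forms between the carbon with the cyano group and the carbon with the methoxy and methyl groups. C8-C5 forms between the two methylene carbons. C9-C5 drops to a single bond. The carbon-nitrogen double bond of the ylide is drawn as a single bond in the product, and both formal charges are gone.

What is new in the product `CO[C@@:9]1(C)[CH2:5][CH2:8][N:3](C)[C@H:1]1C#N` is a five-membered ring of N3 and the four carbons C1, C9, C5 and C8. C9 now bears its methoxy and methyl groups on that ring, C1 its cyano group and one hydrogen, and N3 its methyl group. Both C1 and C9 are drawn as stereocentres, each with a definite configuration.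

On geometries from B3LYP-D3(BJ)/def2-SVP throughout: electronic energies in the gas phase, with barriers from the separated molecules. +4.0 kcal/mol: by so much this step's barrier moves from B3LYP-D3(BJ)/def2-SVP, 3.6 kcal/mol, to B3LYP-D3(BJ)/def2-TZVP, 7.6 kcal/mol. Over 61 steps of the class, computed alike, that change has a median of +3.4 kcal/mol; its middle eight tenths run from +2.9 kcal/mol to +4.0 kcal/mol: this step lies at the upper edge of that span. What to allow for on a next step of this class computed alike: 0.6 kcal/mol around the barrier at B3LYP-D3(BJ)/def2-SVP with the class's median added, as in eight of ten or more of these steps. For this step too the sum came within the allowance: 7.0 kcal/mol, 0.6 kcal/mol from its barrier at B3LYP-D3(BJ)/def2-TZVP; taken as it is, the barrier at B3LYP-D3(BJ)/def2-SVP misses that at B3LYP-D3(BJ)/def2-TZVP by 4.0 kcal/mol; this step is one of the 61 steps counted.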